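`CO[B:6](OC)[CH2:7][C:8](c1ccc(Cl)cc1)=[O:5]`

B6-O5 forms and B6-C7 breaks in the reaction as drawn: `CO[B:6](OC)[CH2:7][C:8](c1ccc(Cl)cc1)=[O:5]>>CO[B:6](OC)[O:5][C:8](c1ccc(Cl)cc1)=[CH2:7]`. As drawn, from left to right, this step is a 1,3-shift of boron from carbon to oxygen in an alpha-boryl ketone. The reactant is one neutral molecule, and no second partner enters the step. Boron B6 carries three substituents: two methoxy groups, each joined through its oxygen, and the methylene carbon C7. C7 bears two hydrogens and links B6 to the carbonyl carbon C8. C8 holds a double bond to the oxygen O5 and a single bond to a benzene ring, and that ring carries a chlorine atom para to C8. O5 is bonded to C8 alone. The chain of reacting atoms runs from B6 through C7 and C8 to O5, with boron at one end and oxygen at the other; as drawn, B6 and O5 share no bond in the reactant, and C7 and C8 lie between them. Four bonds change in this one step. C7-C8 rises to a double bond, and C8-O5 drops to a single bond. No hydrogen changes its place, and the methoxy groups, the benzene ring and its chlorine stand unchanged on both sides of the arrow. In the product, `[CH2:7]=[C:8]([O:5][B:6](OC)OC)c1ccc(Cl)cc1`, B6 bears three oxygen atoms, O5 stands between B6 and C8, and C7 is a methylene end. Barriers from the reactant at its lowest located minimum, in electronic energy, in the gas phase, on geometries optimised at B3LYP-D3(BJ)/def2-SVP. This step's barrier reads 24.8 kcal/mol at M06-2X/def2-TZVP and 25.6 kcal/mol at ωB97M-V/def2-TZVP, a move by +0.8 kcal/mol. That move has a median of +0.5 kcal/mol in its class (50 steps computed alike) and runs from +0.1 kcal/mol to +1.0 kcal/mol in eight of ten: this step lies inside that span. Between M06-2X/def2-TZVP and ωB97M-V/def2-TZVP the class's median move is small, +0.5 kcal/mol: on a next step of this class computed alike it is the allowance that counts: 0.5 kcal/mol around the barrier at M06-2X/def2-TZVP with the median added, as in eight of ten or more of these steps. For this step the sum is 25.3 kcal/mol and the barrier at ωB97M-V/def2-TZVP 25.6 kcal/mol: 0.3 kcal/mol apart, within the allowance; without the median added the miss is 0.8 kcal/mol; this step is itself among the 50 steps counted.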